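Let us put the structures on the board and begin where the forecaster began. The reactant is `[CH2-]/[NH+]=C(/C)[C@H](O)C(C)C`, the product `C/C(=C\O)NCC(C)C`, and with labels the step is `C/[C:6](=[NH+:9]/[CH2-:1])[C@H:2](O)[CH:7](C)C>>C/[C:6]([NH:9][CH2:1][CH:7](C)C)=[CH:2]\O`. The forecaster thought at once of an alkyl group wandering within an ylide. What anyone can read off the drawing is this: N9 carries a formal positive charge, the methylene C1 next to it a formal negative one, C6 is the other neighbour of N9, C2 bears the hydroxyl group, and C7 is the central carbon of the isopropyl group on C2. C7-C2 breaks and C7-C1 forms, and the product is drawn without formal charges.

Now the reasoning toward the guesses. The forecaster reasoned that a secondary alkyl group should migrate poorly, because the migrating carbon would have only one orbital to share between two partners. It mistakenly thought that nothing on C7 would help to stabilise that carbon, whose methyl groups in fact give some stabilisation to any radical or cationic character. The forecaster argued that the hydroxyl group on C2 should weaken the departing bond somewhat, and that C1 should take up the incoming carbon eagerly. Weighing these, the forecaster concluded that the barrier should be demanding yet still passable.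

For the geometry, the forecaster reasoned that losing the charge separation would make the step strongly downhill. From that it inferred that the transition state should look like the reactant. C7-C2 was expected to be only moderately stretched, while C7-C1 was expected to be still long. The forecaster pictured C7 between its two partners but closer to where it would start from.

We turn to the computed path and begin with the geometry. On its overall form, the path has a single stage, and the saddle point carries a single imaginary frequency of 436i cm-1. We take the breaking bond to start with. It sets out from a C7-C2 distance of 1.55 Å at the reactant end of the path, and the optimised saddle point has a C7-C2 distance of 2.26 Å at the transition state. For this bond, the forecast of 2.10 Å for C7-C2 was 0.16 Å too short. The other bond shows a C7-C1 distance of 2.47 Å, on its way to a C7-C1 distance of 1.54 Å at the product end of the path. The blind forecast of 2.35 Å for C7-C1 at the transition state was 0.12 Å too short, which counts as a hit.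

How do the two bonds share the motion across the saddle? In the calculation, of the stretching of the two forming and breaking bonds in the imaginary mode, C7-C1 makes up 53%, and of the stretching of the two forming and breaking bonds in the imaginary mode, C7-C2 makes up 47%.

How high is the climb? A word on conventions: unless something else is named, an energy here is an electronic energy at ωB97M-V/def2-TZVP on geometries from B3LYP-D3(BJ)/def2-SVP in the gas phase, and a barrier is counted from the minimum at the reactant end of the path. The reaction itself comes with a -32.3 kcal/mol reaction energy in electronic energy between the minima at the two ends of the path at ωB97M-V/def2-TZVP//B3LYP-D3(BJ)/def2-SVP in the gas phase. We have the climb from three functionals, and we go through them in turn. The level of the geometries gives a barrier of 42.6 kcal/mol in electronic energy above the minimum at the reactant end of the path at B3LYP-D3(BJ)/def2-SVP in the gas phase. A second functional yields a barrier of 45.1 kcal/mol in electronic energy above the minimum at the reactant end of the path at M06-2X/def2-TZVP//B3LYP-D3(BJ)/def2-SVP in the gas phase. The third one delivers a barrier of 45.2 kcal/mol in electronic energy above the minimum at the reactant end of the path at ωB97M-V/def2-TZVP//B3LYP-D3(BJ)/def2-SVP in the gas phase. Set against that number, the blind forecast of 34.0 kcal/mol for the barrier in electronic energy above the minimum at the reactant end of the path at ωB97M-V/def2-TZVP//B3LYP-D3(BJ)/def2-SVP in the gas phase was 11.2 kcal/mol too low.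

Where on the path does the saddle point sit? For that question we turn to the bond orders. A note on what these are: charges are IAO charges and bond orders are Wiberg bond orders in the IAO basis, at B3LYP-D3(BJ)/def2-SVP. At the saddle point we find a bond order of 0.40 for C7-C2 at the transition state and a bond order of 0.37 for C7-C1. Two bonds of the chain stand at a bond order of 1.28 for C1-N9, which is drawn single on both sides, and a bond order of 1.39 for C6-C2, which goes from single to double as C6-N9 goes from double to single. In terms of progress, C7-C2 has covered 59% of the way to its product bond order, and C7-C1 has covered 38% of the way to its product bond order. For the pair, the two forming and breaking bonds have made 48% of their change in bond order on average, which goes with a synchronicity of 0.78 at the transition state. On the position of the saddle point, the blind forecast that the transition state would be early does not hold: this is a central transition state.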